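`CC(C)C/[CH:2]=[CH:1]\[O:4][CH2:7][C:6]#[CH:9]`

The ring of reacting atoms at the saddle point holds six atoms, C2, C1, O4, C7, C6 and C9, and the labels mark them in the reaction as drawn: `CC(C)C/[CH:2]=[CH:1]\[O:4][CH2:7][C:6]#[CH:9]>>CC(C)C[C@H:2]([CH:9]=[C:6]=[CH2:7])[CH:1]=[O:4]`. The step drawn here, read from left to right, is a propargyl Claisen-type [3,3]-sigmatropic rearrangement to an allene.

The left side is an open-chain enol ether, with a terminal alkyne on the far side of its oxygen. Walk along the labelled atoms. C2 and C1 are the two carbons of the alkene. C1 carries one hydrogen and O4. C2 carries one hydrogen and an isobutyl chain, attached through the methylene of that chain. The double bond is drawn with O4 and the isobutyl chain on the same side. O4 is the ether oxygen, bonded to C1 and to C7. C7 is a methylene with two hydrogens and no other group. C6 and C9 are the alkyne carbons: C6 bears no hydrogen, and C9 bears one. The isobutyl chain on C2 is therefore the one substituent on the six atoms; everything else attached to them is hydrogen.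

The right side is an open-chain aldehyde that also carries an allene. C1 is now the aldehyde carbon, with O4 as its carbonyl oxygen. C2 is a stereocentre, drawn as one hand, and holds four different partners: a hydrogen, the isobutyl chain, C1 and C9. C9, C6 and C7 make up the allene, with C7 as its methylene end and C9 still bearing one hydrogen. Nothing enters or leaves, and the two sides are isomers.

Now the bonds. One bond forms and one breaks. C2-C9 forms, a new carbon-carbon bond joining the alkene end to the alkyne end. O4-C7 breaks, parting the oxygen from the methylene. Four more bonds change their order in the same step. C1-O4 rises to a double bond. C2-C1 drops to a single bond. C7-C6 rises to a double bond. C6-C9 goes from the triple bond of the alkyne to a double bond of the allene. A path traced from the saddle point down to both ends connects these two structures.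

Energies are electronic, at B3LYP-D3(BJ)/def2-SVP in the gas phase, counted from the minimum at the reactant end of the path; how far a bond has come means the share made of its change in Wiberg bond order between the path's two ends. 27.2 kcal/mol is the barrier, -22.7 kcal/mol the reaction energy. The saddle point in numbers: C2-C9 2.22 Å (bond order 0.32) and O4-C7 1.79 Å (bond order 0.53). 38%: so far, on the mean, the two forming and breaking bonds have come at the saddle point; over 190 steps of the class, computed alike, the median is 38%, and the middle eight tenths run from 35% to 41%: this step lies inside that span. Cut in two at their median reaction energy, -24.2 kcal/mol, these steps part so: the more downhill half has its saddle points at a median of 37%, the other half at 40%: in this class the bonds have come less far at the saddle points of the more downhill steps; this step is of the less downhill half. Three classes computed alike, in the order of their median reaction energies, each with that median and with the median of how far the bonds have come at its saddle points: 66 steps of the kind a 1,5-electrocyclisation of a C-vinyl nitrile ylide: -42.9 kcal/mol, 25%; this step's own class, 190 steps: -24.2 kcal/mol, 38%; 218 steps of the kind a [1,5]-sigmatropic shift of a silyl group around a cyclopentadiene ring: +1.8 kcal/mol, 51%. Eight of ten or more of the steps of this step's class keep within 3 points of its median; allow for as much on a next step of the class; less far the more downhill that next step is.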